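`O=[C:5]=[C:3](F)F.COC(OC)[C:8]#[C:9]C(F)(F)F`

I start with the atoms that must react. C5 is the ketene carbon, double-bonded to oxygen and to C3, and C3 carries two fluorines. On the other partner, C8 and C9 are the alkyne carbons: C8 carries the dimethoxymethyl group and C9 carries the trifluoromethyl group. I write the step down as drawn: `O=[C:5]=[C:3](F)F.COC(OC)[C:8]#[C:9]C(F)(F)F>>COC(OC)[C:8]1=[C:9](C(F)(F)F)[C:5](=O)[C:3]1(F)F`. As drawn, from left to right, this step is a [2+2] cycloaddition of a ketene with an alkyne to a cyclobutenone. I read off the bond changes. C3-C8 forms, and C5-C9 forms. C3-C5 drops to a single bond. C9-C8 drops to a double bond.

Two questions are open. How high is the saddle point on this path? And which number do I call the barrier, given that one saddle point can be quoted in several ways?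

I fix my convention now: the setting, unless another is named: electronic energy, ωB97M-V/def2-TZVP//B3LYP-D3(BJ)/def2-SVP, the gas phase, with a barrier measured from the separated molecules. On that footing the step has a 7.0 kcal/mol barrier in electronic energy above the separated molecules at ωB97M-V/def2-TZVP//B3LYP-D3(BJ)/def2-SVP in the gas phase. That is my reference, and I move on through the kinds of energy.

Zero-point energy comes next, and with it I have a 7.6 kcal/mol barrier in electronic energy with zero-point energy above the separated molecules at ωB97M-V/def2-TZVP//B3LYP-D3(BJ)/def2-SVP in the gas phase. For enthalpy I write down a 7.2 kcal/mol barrier in enthalpy above the separated molecules at ωB97M-V/def2-TZVP//B3LYP-D3(BJ)/def2-SVP in the gas phase. Now I turn to free energy. Going from electronic energy to free energy (harmonic, 1 atm) at B3LYP-D3(BJ)/def2-SVP in the gas phase raises the barrier, counted from the separated molecules, by 13.4 kcal/mol. The full figure for this saddle point is a 20.4 kcal/mol barrier in free energy (harmonic, 1 atm) above the separated molecules at ωB97M-V/def2-TZVP//B3LYP-D3(BJ)/def2-SVP in the gas phase.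

The soft vibrations need a decision. The treatment after Grimme gives each vibration an entropy between that of a harmonic oscillator and that of a free rotor, nearer the rotor the softer the vibration, while zero-point energy and enthalpy stay harmonic. With it I get a 21.2 kcal/mol barrier in free energy (low modes after Grimme, 1 atm) above the separated molecules at ωB97M-V/def2-TZVP//B3LYP-D3(BJ)/def2-SVP in the gas phase.

Then I change the standard state. The harmonic treatment now gives an 18.5 kcal/mol barrier in free energy (harmonic, 1 M) above the separated molecules at ωB97M-V/def2-TZVP//B3LYP-D3(BJ)/def2-SVP in the gas phase. The Grimme treatment gives a 19.3 kcal/mol barrier in free energy (low modes after Grimme, 1 M) above the separated molecules at ωB97M-V/def2-TZVP//B3LYP-D3(BJ)/def2-SVP in the gas phase.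

Every barrier so far counts from the separated molecules. The two partners also form a complex, and I can start the count there. From that zero I take a 14.1 kcal/mol barrier in electronic energy above the complex of the two partners at ωB97M-V/def2-TZVP//B3LYP-D3(BJ)/def2-SVP in the gas phase. In free energy I take a 14.6 kcal/mol barrier in free energy (low modes after Grimme, 1 atm) above the complex of the two partners at ωB97M-V/def2-TZVP//B3LYP-D3(BJ)/def2-SVP in the gas phase.

I still want the distance between the two zeros themselves. Counted from the complex of the two partners the barrier in electronic energy at B3LYP-D3(BJ)/def2-SVP in the gas phase is 10.2 kcal/mol higher than counted from the separated molecules. One caution: in a basis of this size each partner borrows the other's basis functions once the two are close, which lowers the complex and the transition state by a few kcal/mol against the separated molecules (basis-set superposition).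

Where does the step lead? The step has a reaction energy that comes to -70.2 kcal/mol in electronic energy between the minima at the two ends of the path at ωB97M-V/def2-TZVP//B3LYP-D3(BJ)/def2-SVP in the gas phase. I also note a reaction energy that comes to -68.3 kcal/mol in electronic energy between the minima at the two ends of the path at B3LYP-D3(BJ)/def2-SVP in the gas phase.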